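A: The opening thought on seeing the structures: watch the boron and the carbonyl oxygen in `C[B:6](C)[CH2:1][C:2](c1ccccc1)=[O:7]>>C[B:6](C)[O:7][C:2](c1ccccc1)=[CH2:1]`.

B: What is the step, as drawn?

A: As drawn, from left to right, this step is a 1,3-shift of boron from carbon to oxygen in an alpha-boryl ketone. On the left, B6 carries two methyl groups and C1, and C1 is the methylene carbon next to the carbonyl carbon C2, which bears the phenyl ring. On the right, C1 is a terminal methylene on C2, and O7 links C2 to boron. B6-O7 forms and B6-C1 breaks, while C2-O7 drops to a single bond and C1-C2 rises to a double bond.

B: So what did the forecaster make of that, with only the structures in hand?

A: The forecaster reasoned that boron was electron deficient, with an empty p orbital. It reasoned that the lone pair of O7 would start to coordinate to boron before B6-C1 had broken much. It argued that this donation within the molecule would make the shift easy.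

B: And the driving force? Where did it put the transition state?

A: The forecaster thought that trading a boron-carbon bond for a much stronger boron-oxygen bond would release energy. It assumed that the phenyl group on C2 would add to that by conjugating with the new double bond. It assumed that O7 already sat near boron. It concluded that the transition state should resemble the reactant and be early.

B: What would that mean for the two bonds on boron?

A: B6-C1 should be only moderately stretched at the transition state. B6-O7 should still be fairly long, well beyond its final length.

B: Then to the calculation. How high is the climb?

A: Energies are given in electronic energy at ωB97M-V/def2-TZVP//B3LYP-D3(BJ)/def2-SVP in the gas phase, unless something else is named, and a barrier is counted from the reactant at its lowest located minimum. The calculation arrives at a barrier in electronic energy above the reactant at its lowest located minimum at ωB97M-V/def2-TZVP//B3LYP-D3(BJ)/def2-SVP in the gas phase that comes to 8.1 kcal/mol. The blind forecast of 14.0 kcal/mol for the barrier in electronic energy above the reactant at its lowest located minimum at ωB97M-V/def2-TZVP//B3LYP-D3(BJ)/def2-SVP in the gas phase came out 5.9 kcal/mol too high.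

B: And the far end of the path?

A: Across the whole step comes a reaction energy of -15.8 kcal/mol in electronic energy between the separate, relaxed molecules of the two sides at ωB97M-V/def2-TZVP//B3LYP-D3(BJ)/def2-SVP in the gas phase.

B: Now the bond that breaks. Where does B6-C1 start, and where does it stand at the saddle point?

A: The path opens with a B6-C1 distance of 1.60 Å at the reactant end of the path, and the optimised structure has a B6-C1 distance of 1.91 Å at the transition state. The forecast of 1.95 Å for B6-C1 came out 0.04 Å too long, which counts as a hit.

B: And the bond that forms?

A: The path closes with a B6-O7 distance of 1.37 Å at the product end of the path, and the saddle point holds a B6-O7 distance of 1.56 Å at the transition state. The forecast of 1.80 Å for B6-O7 came out 0.24 Å too long.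

B: What does the motion across the saddle point look like?

A: The calculation has a single imaginary frequency of 383i cm-1. Of the stretching of the two forming and breaking bonds in the imaginary mode, B6-C1 makes up 85%.

B: What happens to the charges on B6, C1 and O7 on the way up?

A: By bond order is meant the Wiberg bond order in the IAO basis, by charge the IAO charge, at B3LYP-D3(BJ)/def2-SVP. Boron has 0.37 e on B6 at the reactant end of the path and 0.33 e on B6 at the transition state. The methylene carbon shows -0.43 e on C1 at the reactant end of the path and -0.43 e on C1 at the transition state. The oxygen has -0.41 e on O7 at the reactant end of the path and -0.37 e on O7 at the transition state.

B: How far have the bonds come at that point?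

A: The saddle point carries a B6-O7 bond order of 0.73 and a B6-C1 bond order of 0.53. Along the chain from C1 to O7 stand a C1-C2 bond order of 1.32 and a C2-O7 bond order of 1.30. B6-O7 has covered 59% of the way to its product bond order, and B6-C1 has covered 44% of the way to its product bond order.

B: And how do the two bonds on boron compare?

A: On average the two forming and breaking bonds stand at 52% of their change in bond order. At the transition state, B6-C1 is less advanced than B6-O7.

B: So where on the path does the saddle point stand?

A: The blind forecast that the transition state would be early does not hold: the transition state is central.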